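`[CH2:5]=[N+:9]=[N-:4].C/[CH:1]=[N:2]/c1ccc(Cl)cc1`

A methyl group and a hydrogen sit on C1, and a phenyl ring carrying chlorine opposite its point of attachment sits on N2, in the reaction `[CH2:5]=[N+:9]=[N-:4].C/[CH:1]=[N:2]/c1ccc(Cl)cc1>>C[C@H:1]1[CH2:5][N:9]=[N:4][N:2]1c1ccc(Cl)cc1`. As drawn, from left to right, this step is a 1,3-dipolar cycloaddition of a diazo compound to an imine.

What does the diazo compound bring? In `[CH2:5]=[N+:9]=[N-:4]` three atoms form a chain: C5, then N9, then N4. C5 is a methylene end with two hydrogens and no other group, N9 carries a formal positive charge, and N4 carries a formal negative charge and stands at the open end of the chain.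

What does the imine bring? In `C/[CH:1]=[N:2]/c1ccc(Cl)cc1` the reacting unit is the double bond C1-N2. C1 is the imine carbon, with its methyl group and its hydrogen; N2 is the imine nitrogen, with the aryl ring as its only substituent and no hydrogen. The molecule carries no formal charge.

Which atoms have to meet? The two ends of the chain go to the two ends of the double bond. C5-C1 forms between the methylene carbon and the imine carbon, and N4-N2 forms between the open end of the chain and the imine nitrogen: two new bonds, one carbon-carbon and one nitrogen-nitrogen.

What happens to the bonds already there? C5-N9 drops to a single bond, and C1-N2 drops to a single bond. N9-N4 is drawn as a double bond on both sides of the arrow, and the formal charges on N9 and N4 are absent from the product.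

What is new in the product? `C[C@H:1]1[CH2:5][N:9]=[N:4][N:2]1c1ccc(Cl)cc1` is a ring of five atoms, with no formal charge. C1 now bears the methyl group, a hydrogen, C5 and N2, and it is drawn as a stereocentre with one configuration. C5 is a ring methylene, and N2 bears the aryl ring and two ring neighbours.

Counted from the separated molecules: electronic energies, gas phase, geometries from B3LYP-D3(BJ)/def2-SVP throughout. +3.2 kcal/mol: by so much this step's barrier moves from B3LYP-D3(BJ)/def2-SVP, 13.6 kcal/mol, to ωB97M-V/def2-TZVP, 16.8 kcal/mol. Among the 54 steps of its class computed alike the median move is +3.2 kcal/mol; between +2.0 kcal/mol and +4.2 kcal/mol lie eight of ten: this step lies inside that span. The barrier at B3LYP-D3(BJ)/def2-SVP with the class's median added came within 1.2 kcal/mol of the barrier at ωB97M-V/def2-TZVP in eight of ten or more of these steps: allow for as much on a next step of the class. For this step the sum is 16.8 kcal/mol and the barrier at ωB97M-V/def2-TZVP 16.8 kcal/mol: 0.0 kcal/mol apart, within the allowance; taken as it is, the barrier at B3LYP-D3(BJ)/def2-SVP misses that at ωB97M-V/def2-TZVP by 3.2 kcal/mol; this step is itself among the 54 steps counted.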